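The bonds to make and break are read from this drawing: `C[C:1](=[CH2:7])[CH-:4][N+:6](C#N)=[CH2:3]>>C[C:1]1=[CH:4][N:6](C#N)[CH2:3][CH2:7]1`. As drawn, from left to right, this step is a 1,5-electrocyclisation of a C-vinyl azomethine ylide. C3-C7 is the new bond, and no bond breaks. C1-C7 drops to a single bond, N6-C3 drops to a single bond, and C4-C1 rises to a double bond. The reactant is an open chain with two formal charges: C4 is a carbon with a formal negative charge and one hydrogen, and N6 is a nitrogen with a formal positive charge. C3 is a methylene end double-bonded to N6, and C7 is a methylene end double-bonded to C1. C1 bears a methyl group, and N6 bears a cyano group. The product is neutral: a five-membered ring of one nitrogen and four carbons, with one carbon-carbon double bond and the cyano group on the ring nitrogen. The geometries come from B3LYP-D3(BJ)/def2-SVP and stay the same at both levels; electronic energies in the gas phase are used throughout; reaction energies are differences between the reactant and the product, each at its lowest located minimum. This step's reaction energy is -56.1 kcal/mol at B3LYP-D3(BJ)/def2-SVP and -62.2 kcal/mol at ωB97M-V/def2-TZVP, a shift of -6.1 kcal/mol. In this class, with 169 steps counted, the median shift is -6.9 kcal/mol and eight of ten fall between -8.1 kcal/mol and -4.1 kcal/mol; among those counted, this step lies inside that span. With a further step of this class in hand, the estimate of the reaction energy at ωB97M-V/def2-TZVP is the value at B3LYP-D3(BJ)/def2-SVP less 6.9 kcal/mol; 2.8 kcal/mol is the margin, as far as that span reaches from the median; that margin is on the change of level alone. This step by the rule: -56.1 kcal/mol less 6.9 kcal/mol comes to -63.0 kcal/mol, where ωB97M-V/def2-TZVP gives -62.2 kcal/mol, 0.8 kcal/mol away, inside the margin; if the 6.9 kcal/mol is left out, the gap comes to 6.1 kcal/mol.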